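`O=C1C[N:5](O)[CH:8]1[N:4]=[C:2]=O`

N5-C2 forms and N5-C8 breaks, as you read off this reaction: `O=C1C[N:5](O)[CH:8]1[N:4]=[C:2]=O>>O=C1C[N:5](O)[C:2](=O)[N:4]=[CH:8]1`. In this step, as in every member of its class, a carbon-nitrogen bond forms, a carbon-nitrogen bond breaks, a carbon-nitrogen single bond becomes a double bond and a carbon-nitrogen double bond becomes a single bond; the members are steps that start from one molecule, all from a public data set and recomputed here. For the class it counts which bonds change and which of them share an atom, nothing else in the molecule; no member has more than 10 non-hydrogen atoms.

What are you looking at on the left? A four-membered ring built from N5, C8, a ketone carbon and a methylene carbon, with the ketone carbon bonded to C8 and the methylene carbon bonded to N5. N5 carries a hydroxyl group. C8 carries one hydrogen and, outside the ring, an isocyanate group: N4 sits on C8, C2 is double-bonded to N4, and C2 is double-bonded to an oxygen as well. Where does the change take place? Along the chain N5, C8, N4, C2. N5-C8 is lost, which opens the four-membered ring. In the same step C2-N4 drops to a single bond and C8-N4 rises to a double bond. At the saddle point the reacting atoms form a ring of four atoms. And on the right? A six-membered ring, with C2 as a carbonyl carbon between N5 and N4, and C8 as an imine carbon bonded to the ketone carbon.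

Both barriers are electronic energies in the gas phase, counted from the minimum at the reactant end of the path, on geometries from B3LYP-D3(BJ)/def2-SVP. Between B3LYP/def2-SVP and B3LYP-D3(BJ)/def2-SVP this step's barrier moves by -1.4 kcal/mol: from 40.7 kcal/mol to 39.3 kcal/mol. The 116 steps of its class computed alike show -0.7 kcal/mol in the median for that change, eight of ten between -2.3 kcal/mol and 0.0 kcal/mol: this step lies inside that span. The class's median move, -0.7 kcal/mol, is smaller than the allowance, so it is the allowance that counts; for a next step of this class computed alike, add the class's median to its barrier at B3LYP/def2-SVP and allow 1.6 kcal/mol either way for the barrier at B3LYP-D3(BJ)/def2-SVP: of the steps counted, eight of ten or more bear that out. This step's own barriers, 40.7 kcal/mol at B3LYP/def2-SVP and 39.3 kcal/mol at B3LYP-D3(BJ)/def2-SVP, differ by 1.4 kcal/mol; the sum with the median, 40.0 kcal/mol, is 0.7 kcal/mol off, within the allowance. The 116 steps counted include this step.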